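Let us put the step on the board and take our time with it: `Clc1ccccc1-[c:5]1[n:1][n:4][cH:2][n:7][n:3]1.[CH:9]#[CH:6]>>Clc1ccccc1[C@@:5]12[N:1]=[N:4][C@@H:2]([N:7]=[N:3]1)[CH:6]=[CH:9]2`. Seeing this pair, the forecaster reasoned that the four electronegative nitrogens would lower the empty orbital of the ring and invite the triple bond. As drawn, from left to right, this step is a Diels-Alder reaction of an azine with an alkyne. Partner A is `Clc1ccccc1-[c:5]1[n:1][n:4][cH:2][n:7][n:3]1`, which bears N1, C2, N3, N4, C5 and N7, and partner B is `[CH:9]#[CH:6]`, which bears C6 and C9. Two bonds form, C5-C9 and C2-C6, and each joins a ring carbon to a carbon of the triple bond. C5 carries the chlorophenyl group, and C2 carries only hydrogen.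

Now let us walk through the forecaster's reasoning with nothing on the board but these structures. The forecaster judged partner B a poor reaction partner. It reasoned that partner B had no donor substituent and a low filled orbital. Its linear shape would have to bend toward the ring during the approach. The forecaster argued that bringing two molecules together would add an entropic cost on top of the electronic barrier. The twisted chlorophenyl group should neither conjugate strongly nor lower the barrier much. From these costs the forecaster inferred its free-energy barrier. For the two new bonds, the forecaster reasoned that the aryl group at C5 would hamper the incoming carbon there. It expected C5-C9 to be the longer of the two at the transition state, with C2 open to approach. The forecaster concluded that the transition state should be early. It reasoned that the adduct would form with considerable release of energy and that both forming bonds would still be distant from their final lengths.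

Now we turn to the calculation and read the optimised saddle point one bond at a time. At C5 the structure has a C5-C9 distance of 2.24 Å at the transition state. The forecast of 2.33 Å for C5-C9 turned out 0.09 Å too long, which counts as a hit. At C2 we find a C2-C6 distance of 2.11 Å. The forecast of 2.18 Å for C2-C6 turned out 0.07 Å too long, which counts as a hit. For scale, we write beside these a C5-C9 distance of 1.49 Å at the product end of the path and a C2-C6 distance of 1.48 Å.

Distances are one ruler, and bond orders are another. Bond orders are Wiberg bond orders in the IAO basis and charges are IAO charges, at B3LYP-D3(BJ)/def2-SVP. On that ruler, C5-C9 has covered 28% of the way to its product bond order at the transition state, and C2-C6 has covered 33% of the way to its product bond order. The two forming bonds have made 31% of their change in bond order on average. The blind forecast that the transition state would be early holds: the transition state is early. The path runs in one stage, and the two forming bonds share a synchronicity of 0.91 at the transition state. Inside partner B we write down a C9-C6 bond order of 2.54 at the transition state.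

What do the frontier orbitals of the separate molecules offer? The gap from the HOMO of partner A to the LUMO of partner B at B3LYP-D3(BJ)/def2-SVP, 7.4 eV, is larger than the gap from the HOMO of partner B to the LUMO of partner A at B3LYP-D3(BJ)/def2-SVP, 5.0 eV. Between the two molecules at the saddle point, partner B has given up 0.09 e of charge at the transition state, and partner A has taken up 0.09 e of charge at the transition state.

That brings us to the energies, so we fix the convention on the board. What follows is free energy (harmonic, 1 M) at ωB97M-V/def2-TZVP on geometries from B3LYP-D3(BJ)/def2-SVP in the gas phase, with each barrier counted from the separated molecules, wherever nothing else is named. Let us begin with the price of bending each molecule into shape. The electronic distortion energy of partner B at B3LYP-D3(BJ)/def2-SVP in the gas phase, 8.8 kcal/mol, is smaller than that of partner A, 17.1 kcal/mol. The 17.1 kcal/mol of electronic energy to distort partner A, the 8.8 kcal/mol of electronic energy to distort partner B and the electronic interaction energy of -14.7 kcal/mol between them add up to the barrier of 11.2 kcal/mol in electronic energy above the separated molecules at B3LYP-D3(BJ)/def2-SVP in the gas phase. For the step as a whole, the calculation places a reaction energy of -28.6 kcal/mol in free energy (harmonic, 1 M) between the separate, relaxed molecules of the two sides at ωB97M-V/def2-TZVP//B3LYP-D3(BJ)/def2-SVP in the gas phase. The climb itself appears in the calculation as a barrier that comes to 26.1 kcal/mol in free energy (harmonic, 1 M) above the separated molecules at ωB97M-V/def2-TZVP//B3LYP-D3(BJ)/def2-SVP in the gas phase. The blind forecast of 30.0 kcal/mol for the barrier in free energy (harmonic, 1 M) above the separated molecules at ωB97M-V/def2-TZVP//B3LYP-D3(BJ)/def2-SVP in the gas phase turned out 3.9 kcal/mol too high.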